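Start with the groups on the atoms that react, as the drawing gives them: `C=C/[CH:4]=[N+:6](/C)[O-:5].c1coc([C:9]#[N:2])n1>>C=C[C@@H:4]1[N:6](C)[O:5][C:9](c2ncco2)=[N:2]1`. As drawn, from left to right, this step is a 1,3-dipolar cycloaddition of a nitrone to a nitrile.

In the nitrone, C4 carries one hydrogen and a vinyl group and is joined by a double bond to N6. N6 has the formal positive charge and carries a methyl group as well as O5, which has the formal negative charge. C4, N6 and O5 make up the three-atom unit of the nitrone, with C4 and O5 as its two ends. The vinyl group stands right next to C4, yet its two carbons have the same bonds on both sides of the arrow.

In the nitrile, C9 is joined to N2 by a triple bond, and N2 carries nothing else. The one other neighbour of C9 is a carbon of a five-membered ring made of three carbons, one oxygen and one nitrogen. That ring carbon stands between the ring oxygen and the ring nitrogen. No bond of this ring changes in the drawing.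

The two molecules are joined by two new bonds. C4-N2 forms, linking the carbon end of the nitrone to the nitrile nitrogen. O5-C9 forms, linking the oxygen end of the nitrone to the nitrile carbon. C4-N6 drops to a single bond. N2-C9 drops to a double bond.

What is new in the product is a ring closed through C4, N2, C9, O5 and N6, with no formal charges left on it. C4 is now a stereocentre, drawn as one configuration, and bears its hydrogen, its vinyl group and both ring nitrogens.

Counted from the separated molecules; in this class two molecules meet at the saddle point; all at B3LYP-D3(BJ)/def2-SVP in the gas phase, the geometries and harmonic frequencies too. The energy that vibrations keep at absolute zero, the zero-point energy, differs between starting point and saddle point: that difference is added. In electronic energy 11.6 kcal/mol, with zero-point energy 12.6 kcal/mol: this reaction's correction comes to +1.0 kcal/mol. Four in five of 49 counted reactions of the class show a correction from +1.1 kcal/mol to +1.7 kcal/mol, median +1.5 kcal/mol. Adding 1.5 kcal/mol to the electronic barrier of each of these reactions gave the one with zero-point energy to within 0.4 kcal/mol in at least four cases in five: the margin to keep. For this reaction the sum is 13.1 kcal/mol, the computed barrier 12.6 kcal/mol: a gap of 0.5 kcal/mol, outside the margin.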